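Which bonds have to be made and broken in `COC(=O)C[C-:2]([CH:1]=[CH2:6])[N+:3](C)=[CH2:5]>>COC(=O)C[C:2]1=[CH:1][CH2:6][CH2:5][N:3]1C`?

As drawn, from left to right, this step is a 1,5-electrocyclisation of a C-vinyl azomethine ylide.

What is the one new bond? C5-C6 forms, between the two methylene ends of the reactant, and no bond breaks. It closes a ring of five atoms: N3, C5, C6, C1 and C2.

What happens to the bonds around it? C1-C6 is drawn double in the reactant and drops to a single bond. N3-C5 is drawn double as well and drops to a single bond. C2-C1 is drawn single and rises to a double bond.

Where do the formal charges stand? The reactant has a negative one on C2 and a positive one on N3. The product has none.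

What sits at the reacting atoms? C2 carries a methylene group that links it to the methyl ester group, and N3 carries a methyl group. C1 bears one hydrogen. C5 and C6 bear two hydrogens each.

A barrier is counted from the reactant at its lowest located minimum; every structure stays as optimised in the gas phase; a solvent model changes the energy alone; the barriers told here are electronic energies, all at B3LYP-D3(BJ)/def2-SVP.

This step has a barrier of 11.1 kcal/mol in a conductor-like polarizable continuum model of acetonitrile and one of 10.5 kcal/mol in the SMD (solvation model based on density) continuum model of acetonitrile, a shift of -0.6 kcal/mol with the change of model.

Across the 169 steps counted in this class, a median shift of -0.5 kcal/mol is found, and a span of -0.6 kcal/mol to -0.3 kcal/mol for eight of ten; this step, itself counted, lies at the lower edge of that span.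

Should a further step of the class come up, to get the barrier in the SMD model of acetonitrile, take 0.5 kcal/mol off the one in the conductor-like model of acetonitrile; the margin that goes with the estimate is 0.2 kcal/mol, the farthest that the span runs from its median; the margin speaks of the shift alone and leaves open whether either model is right.

Carried out on this step, the rule gives 11.1 kcal/mol less 0.5 kcal/mol, that is 10.6 kcal/mol; the barrier computed in the SMD model of acetonitrile is 10.5 kcal/mol, a distance of 0.1 kcal/mol, inside the margin; with nothing taken off the gap would be 0.6 kcal/mol.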